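`COC(=O)C[C:7]1=[C:2](C)[CH2:1][N:8]=[N:4][CH2:9]1`

A methyl group on C2 and a side chain of one methylene and a methyl ester on C7 sit next to the ring methylenes C1 and C9, each of which is bonded to nitrogen: `COC(=O)C[C:7]1=[C:2](C)[CH2:1][N:8]=[N:4][CH2:9]1>>COC(=O)C[C:7]([C:2](C)=[CH2:1])=[CH2:9].[N:8]#[N:4]`. As drawn, from left to right, this step is a retro-Diels-Alder loss of dinitrogen from a 3,6-dihydropyridazine to a diene. The reactant `COC(=O)C[C:7]1=[C:2](C)[CH2:1][N:8]=[N:4][CH2:9]1` is a six-membered ring: C1 is bonded to N8, C9 is bonded to N4, N4 and N8 share a double bond, and C2 and C7 share the ring's carbon-carbon double bond. C1 and C9 each carry two hydrogens. The ester carbonyl stands one methylene away from C7. Two bonds break: C1-N8 and C9-N4. C1-C2 rises to a double bond and C7-C9 rises to a double bond. C2-C7 drops to a single bond. N4-N8 becomes the triple bond of dinitrogen, `N#N`. The other product, `[CH2:1]=[C:2](C)[C:7](=[CH2:9])CC(=O)OC`, is an open-chain diene with methylene ends at C1 and C9. All barriers rest on electronic energies from B3LYP-D3(BJ)/def2-SVP; no structure was relaxed in a solvent model: each such model acts on the gas-phase geometries as they are; as its zero a barrier has the reactant at its lowest located minimum. This step has a barrier of 14.6 kcal/mol in a conductor-like polarizable continuum model of acetonitrile and one of 15.5 kcal/mol in the SMD (solvation model based on density) continuum model of acetonitrile: a change of +0.9 kcal/mol. In the class as counted, 345 steps, the barrier shifts by a median of +0.7 kcal/mol, in eight of ten steps by +0.5 kcal/mol to +0.9 kcal/mol; this step, itself counted, lies at the upper edge of that span. Should a further step of the class come up, its barrier in the conductor-like model of acetonitrile plus 0.7 kcal/mol stands for the one in the SMD model of acetonitrile; the margin that goes with the estimate is 0.2 kcal/mol (so far does the span reach from its median); the margin is on the shift alone, not on how true either model is. This step's barrier by the rule is 14.6 kcal/mol plus 0.7 kcal/mol, which is 15.3 kcal/mol, and the calculation in the SMD model of acetonitrile has 15.5 kcal/mol, so that 0.2 kcal/mol lies between the two, inside the margin; with nothing added the gap would be 0.9 kcal/mol.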